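`CC(C)[N-:6]/[N+:1](C)=[N:8]/C.Cl[C:2]#[CH:3]>>CC(C)[N:6]1[N:1](C)[N:8](C)[C:2](Cl)=[CH:3]1`

`C/[N:8]=[N+:1](\C)[N-:6]c1c(F)c(F)c(F)c(F)c1F.Cl[C:2]#[CH:3]>>C[N:8]1[N:1](C)[N:6](c2c(F)c(F)c(F)c(F)c2F)[CH:3]=[C:2]1Cl`

One class holds both reactions shown: taken from left to right as drawn, either one is a 1,3-dipolar cycloaddition of an azimine to an alkyne.

The isopropyl member and the pentafluorophenyl member share the same alkyne, with chlorine on C2 and hydrogen on C3, and the same chain of three nitrogens, N6, N1 and N8, in which N1 and N8 each carry a methyl group. On the left-hand side of each reaction stand two separate molecules, the azimine and the alkyne. In the azimine, N8 is doubly bonded to N1, N1 carries a formal positive charge and N6 a formal negative charge; in the alkyne, C2 and C3 are joined by a triple bond. On the right-hand side stands one neutral molecule, with a five-membered ring of N6, N1, N8, C2 and C3. This ring holds two bonds that the left-hand side lacks: N8-C2 forms, joining a chain end to the carbon bearing chlorine, and N6-C3 forms, joining the other chain end to the carbon bearing hydrogen. The N8-N1 double bond drops to a single bond, and the C2-C3 triple bond is drawn as a double bond in the ring. The formal charges are gone. The one group that is changed stands on N6: an isopropyl group, bonded through its central carbon, in the isopropyl member, and a pentafluorophenyl group, bonded through a ring carbon, in the pentafluorophenyl member. On both sides of each reaction it sits directly on N6, an atom whose bonds change.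

The reaction energies compared are electronic ones, for the gas phase; a reaction energy is, for both members, the difference between the separate, relaxed molecules of the two sides, left-hand side subtracted from right-hand side; at neither level is a structure relaxed again: reactants and products stand as optimised at B3LYP-D3(BJ)/def2-SVP; which member has the lower, that is the more negative, reaction energy is said only for differences above 1.0 kcal/mol. The isopropyl member has a reaction energy of -61.6 kcal/mol at B3LYP-D3(BJ)/def2-SVP, the pentafluorophenyl member one of -59.1 kcal/mol: the isopropyl member is lower in reaction energy by 2.5 kcal/mol. At B3LYP-D3(BJ)/def2-TZVP the reaction energy of the isopropyl member is -53.5 kcal/mol and that of the pentafluorophenyl member -49.9 kcal/mol, so that the isopropyl member lies 3.6 kcal/mol lower. Subtracting the isopropyl member's reaction energy from the pentafluorophenyl member's gives the energy of a formal exchange: the pentafluorophenyl member's reaction forwards, the isopropyl member's backwards. From B3LYP-D3(BJ)/def2-SVP to B3LYP-D3(BJ)/def2-TZVP, +8.1 kcal/mol is the shift of the isopropyl member's reaction energy and +9.2 kcal/mol that of the pentafluorophenyl member's; that takes the difference from +2.5 kcal/mol to +3.6 kcal/mol: a change of 1.1 kcal/mol. The count for this class covers 570 pairs built from 377 reactions: signs aside, the median is 9.5 kcal/mol for a reaction energy's shift and 1.1 kcal/mol for a difference's change, and 1.8 kcal/mol bounds the change in eight pairs out of ten; 447 pairs can be ranked at B3LYP-D3(BJ)/def2-SVP, and at B3LYP-D3(BJ)/def2-TZVP the ranking is unchanged in 411, reversed in none and lost, as too close, in 36; this pair is part of that count. If the pair is a new one of this class, take the difference at B3LYP-D3(BJ)/def2-TZVP to be its value at B3LYP-D3(BJ)/def2-SVP: within 1.8 kcal/mol of that value eight times out of ten; in 411 of the 447 ranked pairs the lower member stays the same; the 1.1 kcal/mol of a difference compares with 9.5 kcal/mol for a reaction energy on its own: at least double; the accuracy of either level is not what these counts test. The rule, applied to this pair, misses by 1.1 kcal/mol, within the 1.8 kcal/mol allowed; the isopropyl member stays the lower member, at B3LYP-D3(BJ)/def2-SVP and at B3LYP-D3(BJ)/def2-TZVP.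

How often such an estimate holds was counted on some computed cases of the class; for further cases it may hold less often.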